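`C=[C:3]([O:2]N)[C@@H:1](N)[OH:5]`

Four atoms make up the ring in which the bonds change: C1, O2, C3 and O5. The reaction as drawn is `C=[C:3]([O:2]N)[C@@H:1](N)[OH:5]>>C=[C:3]([OH:5])[C@H:1](N)[O:2]N`. C1 carries an amino group, a hydrogen and the hydroxyl oxygen O5. Its neighbour C3 carries a methylene end through a double bond, and also O2, which in turn holds the nitrogen of an aminooxy group. Read across the arrow, the two oxygens trade carbons. C1-O5 breaks, C3-O2 breaks, C1-O2 forms and C3-O5 forms. The hydroxyl group ends up on C3, beside the methylene end, and the aminooxy group ends up on C1, beside the amino group. The double bond to the methylene end is drawn on both sides of the arrow, and each nitrogen keeps its partner atom: one stays on C1, the other on O2. That makes four bonds to keep an eye on in one step, and a synthetic chemist wants to see how they go.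

For the numbers that come, energies are given in electronic energy at B3LYP-D3(BJ)/def2-SVP in the gas phase, unless something else is named, and a barrier is counted from the minimum at the reactant end of the path, and the bond orders are of Wiberg's kind, in the IAO basis. The atoms to watch are O2 and O5, each with its two carbons. 1% into the stretch of the path in which the bonds change, the electronic energy at B3LYP-D3(BJ)/def2-SVP in the gas phase stands at 20.3 kcal/mol above the minimum at the reactant end of the path; C1-O2 is 2.36 Å long (bond order 0.02), C3-O5 is 2.30 Å long (0.02), C1-O5 is 1.59 Å long (0.82), C3-O2 is 1.39 Å long (0.97).

Where does the transition state lie? The transition state comes at 43% of the stretch of the path in which the bonds change. The atoms to look at there are again O2 and O5. 43% into the stretch of the path in which the bonds change, the electronic energy at B3LYP-D3(BJ)/def2-SVP in the gas phase stands at 94.0 kcal/mol above the minimum at the reactant end of the path; C1-O2 is 2.15 Å long (bond order 0.19), C3-O5 is 1.86 Å long (0.44), C1-O5 is 2.03 Å long (0.27), C3-O2 is 1.91 Å long (0.39).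

How high is the barrier? The calculation gives a barrier in electronic energy above the minimum at the reactant end of the path at B3LYP-D3(BJ)/def2-SVP in the gas phase that comes to 94.0 kcal/mol. Beside it stands a barrier in electronic energy above the minimum at the reactant end of the path at ωB97M-V/def2-TZVP//B3LYP-D3(BJ)/def2-SVP in the gas phase that comes to 96.5 kcal/mol.

How much of the bond change is done at the transition state? The four forming and breaking bonds have made 49% of their change in bond order at the transition state, on average: by that measure (under 40% early, over 60% late) it is central; where it lies on the way, in per cent of the stretch, is another measure.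

Do the bonds change together or one after the other? Along the path C1-O5 changes before C1-O2, along the path C1-O5 changes before C3-O5, and along the path C3-O2 changes before C1-O2. The path has a single stage.

The bonds to look at now are the new pair, C1-O2 and C3-O5. 100% into the stretch of the path in which the bonds change, the electronic energy at B3LYP-D3(BJ)/def2-SVP in the gas phase stands at 17.1 kcal/mol above the minimum at the reactant end of the path; C1-O2 is 1.57 Å long (bond order 0.80), C3-O5 is 1.37 Å long (1.01), C1-O5 is 2.38 Å long (0.03), C3-O2 is 2.38 Å long (0.02). At 100% of that stretch the path is not yet at its end: the energy there lies 21.5 kcal/mol above the minimum at the product end of the path. The step has a reaction energy in electronic energy between the minima at the two ends of the path at B3LYP-D3(BJ)/def2-SVP in the gas phase that comes to -4.4 kcal/mol.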